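`CC(C)/[CH:2]=[S+:3]/[O-:6].C/[CH:8]=[CH:1]/C(F)(F)F`

Start with the ring: at the saddle point the reacting atoms C2, S3, O6, C1 and C8 form a ring of five atoms, and this saddle point is exo. Endo and exo go by the alkene's methyl group here, and not by its trifluoromethyl group. The reaction as drawn, with those labels: `CC(C)/[CH:2]=[S+:3]/[O-:6].C/[CH:8]=[CH:1]/C(F)(F)F>>CC(C)[C@@H:2]1[S:3][O:6][C@H:1](C(F)(F)F)[C@H:8]1C`.

Now go through it piece by piece, for my own later use. The left partner is `CC(C)/[CH:2]=[S+:3]/[O-:6]`. C2 bears the isopropyl group and one hydrogen and is double-bonded to S3. S3 carries a formal plus charge. O6, singly bonded to S3, carries a formal minus charge. So the chain C2, S3, O6 has two open ends, a carbon and an oxygen.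

The right partner is `C/[CH:8]=[CH:1]/C(F)(F)F`. Its double bond is C8-C1. C8 bears the methyl group, C1 bears the trifluoromethyl group, and each has one hydrogen. The two groups are drawn on opposite sides of the double bond.

Which end meets which? The product answers that: `CC(C)[C@@H:2]1[S:3][O:6][C@H:1](C(F)(F)F)[C@H:8]1C`. C2 is bonded to C8 there, and O6 to C1. So two bonds form in the same step, C2-C8 and O6-C1, and the ends of the chain join the two carbons of the double bond. C2-S3 drops to a single bond. C8-C1 drops to a single bond. The product ring has five members, read round as C2, S3, O6, C1, C8 and back to C2. The formal charges are gone from the drawing, and S3 has just two neighbours, C2 and O6. The trifluoromethyl group ends up on the carbon bonded to oxygen, the methyl group on the carbon bonded to C2. C2, C1 and C8 are all stereocentres, each drawn with a defined configuration.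

No structure was relaxed in a solvent: each number there rests on single points at the gas-phase geometries and is set against the gas phase; energies are electronic, at B3LYP-D3(BJ)/def2-SVP, the barrier counted from the complex of the two partners; 0.5 kcal/mol or less counts as about the same.

C2-C8 and O6-C1 are the two new bonds at this saddle point.

The calculation gives the exo saddle point a barrier of 20.7 kcal/mol in the gas phase.

With the conductor-like model, acetonitrile lowers the barrier by 0.8 kcal/mol; toluene lowers it by 0.4 kcal/mol: the second counts as about the same as in the gas phase.

With SMD, acetonitrile lowers the barrier by 1.1 kcal/mol; toluene lowers it by 0.2 kcal/mol: the second counts as about the same as in the gas phase.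

The conductor-like model and SMD lie within 0.5 kcal/mol of each other in the barrier, for each solvent.

The charges are IAO charges.

The labelled atoms are C2, the carbon with the isopropyl group, then S3 and O6 of the sulfur-oxygen unit, then C8 and C1, the carbons with the methyl and trifluoromethyl groups: C2-C8 and O6-C1 form, C2-S3 drops to a single bond, C8-C1 drops to a single bond, and S3-O6 is drawn single on both sides.

The labelled atoms bear 0.46 e less charge, whatever its sign, at the transition state than at the reactant end of the path.

In every 100 steps computed alike whose labelled atoms bear over 0.10 e less charge, signs aside, at the transition state, acetonitrile in the conductor-like model lowers the barrier in 30, raises it in 35 and leaves it about the same in 35: this step belongs to the 30 with the lower barrier; in SMD acetonitrile lowers this step's barrier. The def2-SVP basis is too small for the bonds of oxidised sulfur. On the same geometries the more reliable ωB97M-V/def2-TZVP gives this step a gas-phase barrier of 28.4 kcal/mol.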